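The question is what the step `C[Si](C)(C)O[C@H:1]1[CH2:8][CH2:2][C:6]1=O>>C[Si](C)(C)O[CH:1]=[CH2:8].O=[C:6]=[CH2:2]` does to its molecules, atom by atom and bond by bond. On the reactant side, C1 bears a trimethylsilyloxy group through its oxygen, along with one hydrogen, and is a stereocentre as drawn; its ring neighbour C6 is a carbonyl carbon, and C8 and C2 are the methylene groups that link C1 to C6 on the other side of the ring. The step drawn here, read from left to right, is a [2+2] cycloreversion of a cyclobutanone to a ketene and an alkene. The reactant `C[Si](C)(C)O[C@H]1CCC1=O` is one molecule with a ring of four carbon atoms, and the product side holds two molecules with no ring. The alkene `C[Si](C)(C)O[CH:1]=[CH2:8]` has C1, with its hydrogen and the trimethylsilyloxy group, at one end of the double bond and C8 as a methylene end at the other, and C1 is no stereocentre there. The ketene `O=[C:6]=[CH2:2]` has C6 bonded to the oxygen and to C2, a methylene end. Two ring bonds break, C2-C8 and C1-C6, and no bond appears between atoms that were unbonded in the reactant. C2-C6 rises to a double bond, and C8-C1 rises to a double bond.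

By reaction energy is meant the difference between the separate, relaxed molecules of the two sides; both levels are run on one set of geometries, from B3LYP-D3(BJ)/def2-SVP; all energies are electronic energies in the gas phase. This step's reaction energy reads 24.5 kcal/mol at B3LYP-D3(BJ)/def2-SVP and 17.5 kcal/mol at B3LYP-D3(BJ)/def2-TZVP: the reaction energy shifts by -7.0 kcal/mol. Over 53 counted steps of this class, the median shift is -6.6 kcal/mol, with eight of ten between -7.3 kcal/mol and -6.1 kcal/mol; this step is among those counted and lies inside that span. On a further step of the class, the reaction energy at B3LYP-D3(BJ)/def2-TZVP is estimated as the one at B3LYP-D3(BJ)/def2-SVP less 6.6 kcal/mol; 0.7 kcal/mol is the margin (how far that span reaches from its median); the margin is on the shift between the two levels alone, not on how accurate either level is. Worked on this step, 24.5 kcal/mol less 6.6 kcal/mol makes 17.9 kcal/mol, where B3LYP-D3(BJ)/def2-TZVP gives 17.5 kcal/mol; the two values lie 0.4 kcal/mol apart, inside the margin.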